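How close can somebody get to the barrier and to the bond lengths at the transition state of this step, working from the structures alone?

Let us take it patiently. The forecaster in this case saw the structures and the bonds that change, and it saw no number of the calculation. Here is the step it saw: `c1c([c:4]([O-:1])c(cc1Br)Br)N(C)Cc1ccccc1.Fc1ccc(cc1)[CH2:2][Br:3]>>Brc1cc([c:4](c(N(Cc2ccccc2)C)c1)[O:1][CH2:2]c1ccc(F)cc1)Br.[Br-:3]`. The change drawn is a halide displacement at carbon by an aryloxide. In the substrate, C4 carries O1, which bears the negative charge, and the same ring bears two bromine atoms and a nitrogen with a methyl and a benzyl group. In the fluorobenzyl bromide, C2 is joined to Br3 and to a ring with a para fluorine. Across the arrow, O1-C2 forms and C2-Br3 breaks.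

The forecaster pictured one concerted backside substitution, with O1 attacking C2 and bromide leaving. It thought the charge on O1 would spread into the ring and that the two ring bromines would stabilize it. The forecaster concluded that the nucleophile should be weak. It expected the amino group to twist and give little electronic help. The forecaster argued that these factors should raise the barrier relative to a simple alkoxide. The forecaster reasoned that C2 should be a good electrophile, because the ring would conjugate with it at the transition state. It expected bromide to be an excellent leaving group and the para fluorine to have little net effect. From these opposing pulls it expected one figure for the barrier. The forecaster reasoned that the step should release energy and that the transition state should be somewhat early to central. It expected C2-Br3 to stretch and O1-C2 to remain long, with a weakly committed oxygen attack.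

Now the calculation. The coordinates and energies were produced by OrbMol v2, a neural network potential. Counting starts at the complex of both partners, in gas-phase electronic energy, where nothing else is named. This step carries a barrier of 13.4 kcal/mol. The blind forecast of 11.0 kcal/mol for the barrier proved 2.4 kcal/mol too low. The barrier rests on one initial conformer.

Next, the bonds. GFN2-xTB supplied the Wiberg bond orders and the charges. The computation gives O1-C2 with a bond order of 0.27 at the saddle point, beside C2-Br3 with a bond order of 0.48 and C4-O1 with a bond order of 1.33.

Turn to the breaking bond. The optimised geometries hold C2-Br3 at 1.99 Å at the path's reactant end and C2-Br3 at 2.49 Å at the transition state. The forecast of 2.36 Å for C2-Br3 turned out 0.13 Å too short.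

The forming bond comes next. Computed structures give O1-C2 of length 1.46 Å at the product end and O1-C2 at 2.08 Å at the transition state. The forecast of 2.03 Å for O1-C2 was 0.05 Å too short. The potential aims to copy ωB97M-V with def2-TZVPD.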